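Look at the open chain `C/[CH:1]=[CH:8]/[CH2:5][CH2:3]/[CH:4]=[CH:2]/[N+](=O)[O-]` with me. What sits on the reacting atoms? C1 carries a methyl group, C2 carries the nitro group, and the two methylene carbons C5 and C3 join the two alkenes in the middle. In the product `C[C@H:1]([CH:8]=[CH2:5])[C@@H:2]([N+](=O)[O-])[CH:4]=[CH2:3]` the methyl group and the nitro group stand on neighbouring carbons. C1-C2 forms. C5-C3 breaks. C8-C5 and C3-C4 each rise to a double bond, while C1-C8 and C4-C2 each drop to a single bond. At the transition state the reacting atoms form a ring of six atoms, in the boat shape.

How high would you put the climb from the drawings alone? The forecaster reasoned that a boat should cost more than a chair. It thought that the nitro group would spread charge into its allyl fragment and so ease the climb. The forecaster judged that the methyl group would do little, and that the two end groups facing each other across the new bond would take back part of that help. For the reaction energy, the forecaster argued that both alkenes would lose their alkyl support, which is mistaken since only the methyl-bearing alkene loses an alkyl substituent, and that the nitro group would lose its conjugation. The step was therefore expected to cost energy.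

Now you need a convention: energies are given in electronic energy at ωB97M-V/def2-TZVP//B3LYP-D3(BJ)/def2-SVP in the gas phase, unless something else is named, and a barrier is counted from the reactant at its lowest located minimum. For this saddle point the calculation finds a barrier of 44.9 kcal/mol in electronic energy above the reactant at its lowest located minimum at ωB97M-V/def2-TZVP//B3LYP-D3(BJ)/def2-SVP in the gas phase. The blind forecast of 40.0 kcal/mol for the barrier in electronic energy above the reactant at its lowest located minimum at ωB97M-V/def2-TZVP//B3LYP-D3(BJ)/def2-SVP in the gas phase was 4.9 kcal/mol too low. Between the two sides there is a reaction energy in electronic energy between the separate, relaxed molecules of the two sides at ωB97M-V/def2-TZVP//B3LYP-D3(BJ)/def2-SVP in the gas phase that comes to 0.9 kcal/mol. On that quantity, the blind forecast of 7.0 kcal/mol for the reaction energy in electronic energy between the separate, relaxed molecules of the two sides at ωB97M-V/def2-TZVP//B3LYP-D3(BJ)/def2-SVP in the gas phase was 6.1 kcal/mol too high.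

What do other levels make of the same geometries? Side by side, on the geometries optimised at B3LYP-D3(BJ)/def2-SVP, the saddle point's and those of the minima on both sides, the barrier in electronic energy above the reactant at its lowest located minimum in the gas phase comes to 36.2 kcal/mol at B3LYP-D3(BJ)/def2-SVP, 36.0 kcal/mol at B3LYP-D3(BJ)/def2-TZVP, 41.6 kcal/mol at M06-2X/6-311+G(d,p), 45.6 kcal/mol at ωB97X-D/def2-SVP and 44.9 kcal/mol at ωB97M-V/def2-TZVP. Take the shifts one at a time. With the other basis set, in electronic energy in the gas phase, the change from B3LYP-D3(BJ)/def2-SVP to B3LYP-D3(BJ)/def2-TZVP//B3LYP-D3(BJ)/def2-SVP moves the barrier, counted from the reactant at its lowest located minimum, by 0.3 kcal/mol, which counts as about the same. Next, in electronic energy in the gas phase, the change from B3LYP-D3(BJ)/def2-SVP to M06-2X/6-311+G(d,p)//B3LYP-D3(BJ)/def2-SVP raises the barrier, counted from the reactant at its lowest located minimum, by 5.4 kcal/mol. Finally, in electronic energy in the gas phase, the change from B3LYP-D3(BJ)/def2-SVP to ωB97X-D/def2-SVP//B3LYP-D3(BJ)/def2-SVP raises the barrier, counted from the reactant at its lowest located minimum, by 9.4 kcal/mol.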